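`C[C@:3]1([C:2](=O)CC#N)[CH:8]=[CH:1][CH:4]=[CH:9]1`

We start at the board with a five-membered ring that holds two double bonds. C3 is its one saturated carbon, and it carries a methyl group and the acyl carbon C2. That carbonyl carbon also bears a cyanomethyl chain. Beside C3 stand two alkene carbons, C8 and C9, each with one hydrogen.

Let us write the step down: `C[C@:3]1([C:2](=O)CC#N)[CH:8]=[CH:1][CH:4]=[CH:9]1>>C[C:3]1=[CH:9][CH:4]=[CH:1][C@@H:8]1[C:2](=O)CC#N`. In the drawing, C2-C8 forms and C2-C3 breaks. C3-C9 rises to a double bond, and C8-C1 drops to a single bond. C1-C4 rises to a double bond, and C4-C9 drops to a single bond. As drawn, from left to right, this step is a [1,5]-sigmatropic shift of an acyl group around a cyclopentadiene ring.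

From these structures one would expect the trigonal carbon C2 to reach both ring carbons through its carbonyl pi system during the shift. The forecaster reasoned that this three-centre arrangement should cost less than a plain alkyl migration. It also argued that the carbonyl and cyano groups would lower the pi-star orbital that accepts density from the ring. So the barrier should stay below what an alkyl group would need. For the overall energy the forecaster reasoned that the acyl group should neither gain nor lose conjugation, since it would sit on a saturated ring carbon at both ends. It expected the methyl group to gain as C3 changes from a quaternary carbon to an alkene carbon, where the methyl should steady the new double bond, and that should put the product below the reactant.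

We need an energy now. The level is ωB97M-V/def2-TZVP//B3LYP-D3(BJ)/def2-SVP in the gas phase and the energies are given in electronic energy, unless something else is named; a barrier is counted from the reactant at its lowest located minimum. For this saddle point the calculation finds a 22.1 kcal/mol barrier in electronic energy above the reactant at its lowest located minimum at ωB97M-V/def2-TZVP//B3LYP-D3(BJ)/def2-SVP in the gas phase. The blind forecast of 22.0 kcal/mol for the barrier in electronic energy above the reactant at its lowest located minimum at ωB97M-V/def2-TZVP//B3LYP-D3(BJ)/def2-SVP in the gas phase was 0.1 kcal/mol too low, which counts as a hit.

From where do we count? The path has a minimum of its own at the reactant end, and from there we write a 22.1 kcal/mol barrier in electronic energy above the minimum at the reactant end of the path at ωB97M-V/def2-TZVP//B3LYP-D3(BJ)/def2-SVP in the gas phase.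

Now we keep the geometries and change the level. The barrier in electronic energy above the reactant at its lowest located minimum in the gas phase, always with the saddle point and the minima on both sides as optimised at B3LYP-D3(BJ)/def2-SVP, comes to 19.7 kcal/mol at B3LYP-D3(BJ)/def2-SVP, 19.1 kcal/mol at B3LYP/6-31G(d), 20.4 kcal/mol at M06-2X/def2-TZVP, 21.7 kcal/mol at ωB97X-D/6-311+G(d,p) and 22.1 kcal/mol at ωB97M-V/def2-TZVP. We take the shifts from the geometry's own level one at a time. Going from B3LYP-D3(BJ)/def2-SVP to B3LYP/6-31G(d)//B3LYP-D3(BJ)/def2-SVP, in electronic energy in the gas phase, moves the barrier, counted from the reactant at its lowest located minimum, by 0.6 kcal/mol, which counts as about the same. Next, going from B3LYP-D3(BJ)/def2-SVP to M06-2X/def2-TZVP//B3LYP-D3(BJ)/def2-SVP, in electronic energy in the gas phase, moves the barrier, counted from the reactant at its lowest located minimum, by 0.7 kcal/mol, which counts as about the same. For the third, going from B3LYP-D3(BJ)/def2-SVP to ωB97X-D/6-311+G(d,p)//B3LYP-D3(BJ)/def2-SVP, in electronic energy in the gas phase, raises the barrier, counted from the reactant at its lowest located minimum, by 2.0 kcal/mol.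

Last come the continuum media. Going from the gas phase to a conductor-like polarizable continuum model of acetonitrile at B3LYP-D3(BJ)/def2-SVP, in electronic energy, moves the barrier, counted from the reactant at its lowest located minimum, by 0.1 kcal/mol, which counts as about the same. Likewise, going from the gas phase to the SMD (solvation model based on density) continuum model of acetonitrile at B3LYP-D3(BJ)/def2-SVP, in electronic energy, moves the barrier, counted from the reactant at its lowest located minimum, by 0.1 kcal/mol, which counts as about the same. Turning to the other solvent, going from the gas phase to a conductor-like polarizable continuum model of toluene at B3LYP-D3(BJ)/def2-SVP, in electronic energy, moves the barrier, counted from the reactant at its lowest located minimum, by 0.0 kcal/mol, which counts as about the same. Then going from the gas phase to the SMD (solvation model based on density) continuum model of toluene at B3LYP-D3(BJ)/def2-SVP, in electronic energy, moves the barrier, counted from the reactant at its lowest located minimum, by 0.2 kcal/mol, which counts as about the same.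

Where does the step lead? The step comes with a -2.0 kcal/mol reaction energy in electronic energy between the minima at the two ends of the path at ωB97M-V/def2-TZVP//B3LYP-D3(BJ)/def2-SVP in the gas phase. We also write down a -2.0 kcal/mol reaction energy in electronic energy between the separate, relaxed molecules of the two sides at ωB97M-V/def2-TZVP//B3LYP-D3(BJ)/def2-SVP in the gas phase. The board then gets a -2.7 kcal/mol reaction energy in electronic energy between the minima at the two ends of the path at B3LYP-D3(BJ)/def2-SVP in the gas phase. The blind forecast of -4.0 kcal/mol for the reaction energy in electronic energy between the separate, relaxed molecules of the two sides at ωB97M-V/def2-TZVP//B3LYP-D3(BJ)/def2-SVP in the gas phase was 2.0 kcal/mol too low, which counts as a hit.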